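`CC(=O)/[CH:1]=[CH:8]/[CH:7]=[CH2:9].c1coc([CH:5]=[O:3])n1`

Both reactions share the aldehyde partner `c1coc([CH:5]=[O:3])n1` and the same reaction type: a diene with a methylene end, C9, takes on the C5-O3 carbonyl, and two bonds form, C9-C5 and C1-O3. Drawn for the acetyl case, the whole thing is `CC(=O)/[CH:1]=[CH:8]/[CH:7]=[CH2:9].c1coc([CH:5]=[O:3])n1>>CC(=O)[C@H:1]1[CH:8]=[CH:7][CH2:9][C@@H:5](c2ncco2)[O:3]1`. The product ring holds six atoms: C1, C8, C7, C9, C5 and O3. Inside the old diene, C7-C8 rises to a double bond, while C9-C7 and C8-C1 drop to single bonds. C5-O3 drops to a single bond too.

What changes is the group on C1. One diene carries acetyl, `CC(=O)/[CH:1]=[CH:8]/[CH:7]=[CH2:9]`; the other carries methylthio, `CS/[CH:1]=[CH:8]/[CH:7]=[CH2:9]`. C1 gains a bond in this step, which puts the change directly on a reacting atom, at the oxygen end of the new ring. Note to self, the open questions: how high is the barrier with each group? What sits on C1 and O3 at the transition state? How evenly do the two new bonds change? Where does each step end?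

Energies start here: unless something else is named, barriers are counted from the separated molecules and given in electronic energy, in the gas phase, at ωB97M-V/def2-TZVP//B3LYP-D3(BJ)/def2-SVP. Going between the two groups, from the methylthio member to the acetyl member the barrier in electronic energy above the separated molecules at ωB97M-V/def2-TZVP//B3LYP-D3(BJ)/def2-SVP in the gas phase goes up by 5.3 kcal/mol, from 17.5 kcal/mol to 22.8 kcal/mol.

On to the transition states, where bond orders are Wiberg bond orders in the IAO basis and charges are IAO charges, at B3LYP-D3(BJ)/def2-SVP. The acetyl member's is endo and s-cis, its reacting atoms in a ring of six; the methylthio member's is endo, again with a ring of six.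

The group stands on C1. The bond to ask about next is C1-O3, starting with its carbon end, where the charge on C1 at the transition state of the methylthio member, -0.13 e, is more negative than that at the transition state of the acetyl member, -0.05 e. Over at the oxygen end, the charge on O3 at the transition state of the methylthio member, -0.48 e, is more negative than that at the transition state of the acetyl member, -0.45 e. Then the pairing of C1-O3 with C9-C5 in the methylthio case: at the transition state of the methylthio member, C1-O3 is less advanced than C9-C5.

How evenly do the bonds change? The synchronicity at the transition state of the methylthio member, 0.74, is smaller than that at the transition state of the acetyl member, 0.85. Across the pair, the two members are about the same in the mean share of their change in bond order that the two forming bonds have made and the charge on C5, all at the transition state. As for position along the path, the transition state is central in both members.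

Where does each step end? The reaction energy in electronic energy between the separate, relaxed molecules of the two sides at ωB97M-V/def2-TZVP//B3LYP-D3(BJ)/def2-SVP in the gas phase for the methylthio member, -28.5 kcal/mol, is lower than that for the acetyl member, -26.9 kcal/mol.

A second look at the barriers, from the level of the geometries: the barrier in electronic energy above the separated molecules at B3LYP-D3(BJ)/def2-SVP in the gas phase for the methylthio member, 12.8 kcal/mol, is lower than that for the acetyl member, 18.6 kcal/mol.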